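`CC(=O)[N-:7]/[N+:1](C)=[N:2]/C.COC(=O)O[CH:9]=[CH2:8]>>COC(=O)O[C@H:9]1[N:2](C)[N:1](C)[N:7](C(C)=O)[CH2:8]1`

`CC(=O)[N-:7]/[N+:1](C)=[N:2]/C.C1CC1[CH:9]=[CH2:8]>>CC(=O)[N:7]1[N:1](C)[N:2](C)[C@@H:9](C2CC2)[CH2:8]1`

Taken from left to right as drawn, each of the two reactions is a 1,3-dipolar cycloaddition of an azimine to an alkene.

The single change between the two structures is the group on C9: methoxycarbonyloxy in the methoxycarbonyloxy member, cyclopropyl in the cyclopropyl member. Two molecules stand on the left-hand side of each reaction. One is the azimine, a chain of three nitrogens: N7 carries an acetyl group and a negative formal charge, N1 a methyl group and a positive formal charge, and N2 a methyl group, with a double bond between N1 and N2. The other is an alkene with a double bond between C9 and C8, and C8 is a methylene end. One molecule stands on the right-hand side, a saturated five-membered ring of three nitrogens and two carbons, with no formal charges. In both members this molecule has two bonds that the left-hand side lacks, N2-C9 and N7-C8, and these close the ring. N2-N1 drops to a single bond, and C9-C8 drops to a single bond; no pair of atoms bonded on the left-hand side is parted on the right-hand side. The changed group sits directly on C9, an atom whose bonds change, on both sides of each reaction. In the methoxycarbonyloxy member it is joined to C9 through an oxygen atom, in the cyclopropyl member through a ring carbon. On the right-hand side, C9 is the ring carbon bonded to N2 and C8.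

Right-hand side less left-hand side, taken between the separate, relaxed molecules of the two sides: that is either member's reaction energy; structures are not part of the comparison: reactants and products are those optimised at B3LYP-D3(BJ)/def2-SVP for both levels; the reaction energies compared are electronic ones, for the gas phase; reaction energies are ranked with their signs, the more negative being the lower, and not ranked at 1.0 kcal/mol or less apart.

For the reaction energy at B3LYP-D3(BJ)/def2-SVP the calculation returns -54.0 kcal/mol for the methoxycarbonyloxy member and -46.8 kcal/mol for the cyclopropyl member: the methoxycarbonyloxy member is lower in reaction energy by 7.2 kcal/mol.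

The methoxycarbonyloxy member's reaction energy at B3LYP-D3(BJ)/def2-TZVP amounts to -43.9 kcal/mol, the cyclopropyl member's to -36.9 kcal/mol: a difference of 7.0 kcal/mol, and the methoxycarbonyloxy member lies lower.

On paper, the cyclopropyl member's reaction forwards and the methoxycarbonyloxy member's backwards add up to an exchange, whose energy is the cyclopropyl member's reaction energy less the methoxycarbonyloxy member's.

From B3LYP-D3(BJ)/def2-SVP to B3LYP-D3(BJ)/def2-TZVP, +10.1 kcal/mol is the shift of the methoxycarbonyloxy member's reaction energy and +9.9 kcal/mol that of the cyclopropyl member's; the difference between the two changes by 0.2 kcal/mol, from +7.2 kcal/mol to +7.0 kcal/mol.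

The count for this class covers 300 pairs built from 222 reactions: this change of level shifts a reaction energy by 10.1 kcal/mol and the difference within a pair by 0.6 kcal/mol, median sizes; in eight pairs out of ten the difference changes by at most 1.4 kcal/mol; a lower member can be named at B3LYP-D3(BJ)/def2-SVP in 235 pairs: at B3LYP-D3(BJ)/def2-TZVP the same member is lower in 212, the other in 1, and the call is too close in 22; this pair was itself counted for the class.

On a further pair from this class, take the difference as it stands at B3LYP-D3(BJ)/def2-SVP and use that value at B3LYP-D3(BJ)/def2-TZVP: eight pairs out of ten stay within 1.4 kcal/mol; of the 235 ranked pairs the ranking survives in 212; a difference changes by 0.6 kcal/mol in the median, a reaction energy on its own shifts by 10.1 kcal/mol: at least twice as much; what is measured is the change of level, not the error of either level.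

Carried over unchanged, this pair's difference would be off by 0.2 kcal/mol, within the 1.4 kcal/mol allowed; the ranking is the same both times: the methoxycarbonyloxy member lies lower at B3LYP-D3(BJ)/def2-SVP and at B3LYP-D3(BJ)/def2-TZVP.

How often such an estimate holds was counted on some computed cases of the class; for further cases it may hold less often.

B3LYP-D3(BJ)/def2-TZVP puts the reaction energies too high: on the same geometries ωB97M-V/def2-TZVP gives -55.9 kcal/mol for the methoxycarbonyloxy member and -48.6 kcal/mol for the cyclopropyl member.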